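`CS/[CH:8]=[CH:2]/[CH:1]=[CH2:3].Fc1cccc([CH:9]=[O:7])c1`

Six atoms make up the ring in which the bonds change: C3, C1, C2, C8, O7 and C9, read here from the methylthio member as drawn: `CS/[CH:8]=[CH:2]/[CH:1]=[CH2:3].Fc1cccc([CH:9]=[O:7])c1>>CS[C@H:8]1[CH:2]=[CH:1][CH2:3][C@H:9](c2cccc(F)c2)[O:7]1`. What has to be known before anything else is what this ring does, and the drawing answers that much. Two bonds form in each of the four members, C3-C9 and C8-O7. Around the ring, C1-C2 rises to a double bond, while C3-C1, C2-C8 and C9-O7 each drop to a single bond. At the transition state the reacting atoms form a ring of six atoms in every member.

Then what differs? The aldehyde `[O:7]=[CH:9]c1cccc(F)c1` stays the same throughout, and C3, the end of the diene that bonds to C9, carries no group in any member. The one place that varies is C8, the other end of the diene, which bonds to O7. The four dienes are the methylthio member `[CH2:3]=[CH:1]/[CH:2]=[CH:8]/SC`, the methyl member `[CH2:3]=[CH:1]/[CH:2]=[CH:8]/C`, the acetyl member `[CH2:3]=[CH:1]/[CH:2]=[CH:8]/C(C)=O` and the fluoro member `[CH2:3]=[CH:1]/[CH:2]=[CH:8]/F`. Sorted by the atom bonded to C8, the methyl and acetyl groups attach through carbon, the methylthio group through sulfur and the fluoro group through fluorine. Each group thus stands directly on a ring atom.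

Does a change at that one position move the barrier at all, and by how much? Any figure needs its terms fixed beforehand: unless the sentence names something else, read every energy as electronic energy at ωB97M-V/def2-TZVP on geometries from B3LYP-D3(BJ)/def2-SVP in the gas phase and every barrier as measured from the separated molecules. The members are compared by their exo transition states, and the endo ones are left out. The computed members stand in rising order of the barrier in electronic energy above the separated molecules at ωB97M-V/def2-TZVP//B3LYP-D3(BJ)/def2-SVP in the gas phase: the methylthio member, 22.1 kcal/mol; the fluoro member, 23.4 kcal/mol, and the methyl member, 23.6 kcal/mol, about the same; the acetyl member, 27.1 kcal/mol. The series covers a range of 5.0 kcal/mol between the lowest and the highest value of the barrier in electronic energy above the separated molecules at ωB97M-V/def2-TZVP//B3LYP-D3(BJ)/def2-SVP in the gas phase in the series.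

A barrier alone leaves open what the transition state looks like. How far has each new bond come there, and do the two keep pace? That question needs a measure. By bond order is meant the Wiberg bond order in the IAO basis, at B3LYP-D3(BJ)/def2-SVP. Take one member and look closely: C3-C9 has covered 53% of the way to its product bond order at the transition state of the methylthio member, and C8-O7 has covered 32% of the way to its product bond order. At the transition state of the methylthio member, C8-O7 is less advanced than C3-C9. What, then, of the evenness across all four? The members stand in rising order of the synchronicity at the transition state: the methylthio member, 0.76; the acetyl member, 0.88, and the methyl member, 0.91, and the fluoro member, 0.92, about the same.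

Where on the path does each transition state lie? The transition state of the methylthio member is central, the transition state of the acetyl member is central, and the transition state of the methyl member is central. The transition state of the fluoro member is early.

One quantity remains to be checked, the energy between the two ends of the reaction. How much does each member release? The computed values run in rising order of the reaction energy in electronic energy between the separate, relaxed molecules of the two sides at ωB97M-V/def2-TZVP//B3LYP-D3(BJ)/def2-SVP in the gas phase: the fluoro member, -33.5 kcal/mol; the methylthio member, -27.4 kcal/mol; the methyl member, -25.0 kcal/mol; the acetyl member, -22.4 kcal/mol. Does the reaction energy go along with the barrier here?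

Among the four members, in four of the five pairs that differ in both, the lower barrier in electronic energy above the separated molecules at ωB97M-V/def2-TZVP//B3LYP-D3(BJ)/def2-SVP in the gas phase goes with the lower reaction energy between the separate, relaxed molecules of the two sides, in the other one with the higher.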